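Which bonds change in `C[Si](C)(C)[c:1]1c(=O)o[cH:5][cH:3][cH:7]1.[CH:8]#[CH:9]>>C[Si](C)(C)[C@:1]12C(=O)O[C@H:5]([CH:3]=[CH:7]1)[CH:9]=[CH:8]2`, and how high is its barrier?

The step drawn here, read from left to right, is a Diels-Alder reaction of a 2-pyrone with an alkyne.

Two bonds have to be made, C1-C8 and C5-C9, and none is broken outright; every other change is a change of bond order between atoms that stay joined. Take the pyrone to begin with. It is a six-membered ring of C1, C7, C3, C5, the ring oxygen and a carbonyl carbon, and that oxygen and carbonyl carbon make up its ester group. Written with alternating bonds, the ring has its carbon-carbon double bonds at C1-C7 and C3-C5, with C7-C3 single between them. C1 carries the trimethylsilyl group and is bonded to the carbonyl carbon. C7 and C3 each carry one hydrogen. C5 carries one hydrogen and is bonded to the ring oxygen. C1 and C5 stand opposite each other across the ring, and these two are the atoms that take on new partners.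

The other molecule is the alkyne: C8 and C9 joined by a triple bond, each with one hydrogen and no substituent. C8 bonds to C1, and C9 bonds to C5. In the pyrone ring, C1-C7 drops to a single bond, C3-C5 drops to a single bond, and C7-C3 rises to a double bond. C8-C9, a triple bond in the alkyne, is a double bond in the product.

The product is bicyclic: a new six-membered ring runs through C1, C7, C3, C5, C9 and C8, and the ester group bridges C1 and C5. C1 now bears the trimethylsilyl group, the carbonyl carbon, C7 and C8; C5 bears its hydrogen, the ring oxygen, C3 and C9.

The geometries come from B3LYP-D3(BJ)/def2-SVP; the barriers, electronic energies in the gas phase, count from the separated molecules. 19.4 kcal/mol at B3LYP-D3(BJ)/def2-SVP, 22.5 kcal/mol at B3LYP-D3(BJ)/def2-TZVP: this step's barrier moves by +3.1 kcal/mol between the two. Of its class 30 steps are computed alike: for them that move has a median of +3.6 kcal/mol, and eight of ten lie between +3.1 kcal/mol and +4.8 kcal/mol: this step lies at the lower edge of that span. What to allow for on a next step of this class computed alike: 1.2 kcal/mol around the barrier at B3LYP-D3(BJ)/def2-SVP with the class's median added, as in eight of ten or more of these steps. On this step itself 19.4 kcal/mol with the median added gives 23.0 kcal/mol, 0.5 kcal/mol from the 22.5 kcal/mol at B3LYP-D3(BJ)/def2-TZVP: within that allowance; without the median added the miss is 3.1 kcal/mol; this step is itself among the 30 steps counted.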